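Here is the molecule you have to read. `O=C(Nc1cc[cH:8][c:7](-[c:4]2[cH:5]ccc3[nH]n[cH:6][c:9]32)[c:2]1[CH3:10])c1nc2c(s1)CNCC2` Begin at the far end, in the six-membered ring with a ring nitrogen carrying hydrogen. That ring is fused to a thiazole, and the thiazole carries the carbonyl of an amide. Follow the amide nitrogen onto a benzene ring and walk round to C7, which is bonded to C4 of an indazole, the fused pair of a six-membered ring and a five-membered ring holding adjacent nitrogens. What moves here? The step is a turn about the bond that joins two aromatic rings, through the plane. What flanks the moving bond? Next to the axis, C8 bears a hydrogen, C2 bears a methyl group, C5 bears a hydrogen and C9 belongs to a fused ring. And who meets whom on the way? Going through the plane brings C2 past C5 and C8 past C9. The source of both geometries and energies is a neural network potential, OrbMol v2.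

The forecaster looked at this drawing and saw a hindered biaryl whose ortho-type contacts were none of them severe. It took this flat form to be the easier of the planar passages, because the methyl group met a plain ring hydrogen rather than the peri region around H6. The five-membered ring, it reasoned, splayed H6 outward, and that hydrogen therefore intruded less than the peri hydrogen of a naphthalene. Most of the cost, in its view, lay in the methyl group pressing on H5, much as in the planar crossing of a methylbiphenyl, with the contact between H8 and H6 adding a smaller share. Some relief was to come from opening the angles at C7 and C4, from bending the bond between the rings and from the methyl group turning to present its hydrogens staggered, while the conjugation gained offset little. The amide and the thiazole bicycle were judged too remote to play any real part. At the start, it concluded, the methyl group pushed the rings well out of plane and weak conjugation pulled them back only a little.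

Now turn to the calculation. The potential imitates ωB97M-V/def2-TZVPD. How far do the rings travel? At the transition state the angle between the two ring planes comes to 3°; it is about 60° before the turn and about 60° after the turn. On the twist at the start the forecaster gave 63°, which is about 3° too wide. The torsion C2-C7-C4-C9 is 176° in the transition state. Which atoms come together? On the edge where C2 faces C5, the closest contact at the saddle point is H10···H5 at 1.90 Å. Where C8 passes C9, H8···H6 closes to 1.76 Å at the transition state. And how does the framework respond? The angle C2-C7-C4 is 121° before the turn, 126° in the transition structure and 121° after the turn. C7-C4 passes from 1.49 Å through 1.50 Å at the saddle to 1.49 Å. What does the turn cost you? Barriers count from the first minimum, as gas-phase electronic energy. The calculation finds a 14.7 kcal/mol barrier. One starting conformer lies behind the barrier. For the barrier the guess stood at 10.0 kcal/mol, 4.7 kcal/mol too low. And how do the two ends compare? The end minus the start is 0.5 kcal/mol, too little to call one the lower. What about the other passage? The passage with C2 facing C9 was not computed.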